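The reactant `CO[C@@H]1C=C(CC#N)C1=O` is a four-membered ring with a ketone in it. The labelled form `CO[C@@H:6]1[CH:9]=[C:7](CC#N)[C:2]1=O` sets out its atoms. C2 is the carbonyl carbon. C6 is the saturated ring carbon and bears a methoxy group and a hydrogen. C9 and C7 are the two alkene carbons: C9 bears a hydrogen and C7 bears a cyanomethyl group. C2 is joined to both C6 and C7, and the methoxy group therefore stands on one end of the ring bond C2-C6, while the cyanomethyl group stands on the carbon next to its other end.

The step in question is `CO[C@@H:6]1[CH:9]=[C:7](CC#N)[C:2]1=O>>CO/[CH:6]=[CH:9]\[C:7](CC#N)=[C:2]=O`. C2-C6 breaks and the ring opens. C2-C7 rises to a double bond, which gives a ketene unit, and C9-C6 rises to a double bond, which gives a new alkene bearing the methoxy group. C7-C9 drops to a single bond. The same four bond changes apply on both paths, and the fork lies in the geometry of the new alkene: one path ends in the Z-alkene `CO/C=C\C(=C=O)CC#N` and the other in the E-alkene `CO/C=C/C(=C=O)CC#N`.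

The forecaster pictured the methoxy group turning inward on the Z-alkene path and outward on the E-alkene path. It reasoned that a lone pair turned inward would push into the filled end of the opening system in a destabilizing four-electron interaction. The forecaster thought that outward rotation would avoid this penalty and let the lone pair mix with the empty orbital of the breaking bond. The forecaster judged that the cyanomethyl group would have little say in the choice, since it would not rotate. The forecaster expected that the E-alkene path would have the lower barrier, by a gap typical for a strong donor on a ring-opening terminus.

The level is ωB97M-V/def2-TZVP//B3LYP-D3(BJ)/def2-SVP in the gas phase and the energies are given in electronic energy, unless something else is named; a barrier is counted from the reactant at its lowest located minimum. On the ordering of the two paths, the blind forecast that the E-alkene path would have the lower barrier holds: the barrier in electronic energy above the reactant at its lowest located minimum at ωB97M-V/def2-TZVP//B3LYP-D3(BJ)/def2-SVP in the gas phase on the Z-alkene path, 38.4 kcal/mol, is higher than that on the E-alkene path, 27.1 kcal/mol. The blind forecast of 7.0 kcal/mol for the gap by which the E-alkene path would lie below the other, both barriers taken in electronic energy above the reactant at its lowest located minimum at ωB97M-V/def2-TZVP//B3LYP-D3(BJ)/def2-SVP in the gas phase, came out 4.3 kcal/mol too small. Between the two saddle points the calculation finds that the barrier in electronic energy above the reactant at its lowest located minimum at ωB97M-V/def2-TZVP//B3LYP-D3(BJ)/def2-SVP in the gas phase of the E-alkene path lies 11.3 kcal/mol below that of the Z-alkene path. On these barriers, the E-alkene path is favoured over the Z-alkene path, of the paths computed.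

What can be said of the two transition states themselves? The question to ask next concerns C2-C6, the one bond drawn as breaking on both paths. The bond orders are of Wiberg's kind, in the IAO basis, at B3LYP-D3(BJ)/def2-SVP. Along this bond, the share of its change in bond order that C2-C6 has made at the Z-alkene transition state, 56%, and that at the E-alkene transition state, 55%, are about the same. How far has each path come at its saddle point? The transition state is central in both paths.

The two open chains give a further point of comparison. For these products, the reaction energy in electronic energy between the separate, relaxed molecules of the two sides at ωB97M-V/def2-TZVP//B3LYP-D3(BJ)/def2-SVP in the gas phase on the Z-alkene path, -2.2 kcal/mol, and that on the E-alkene path, -1.4 kcal/mol, are about the same. One further pair of barriers remains to be set side by side: the barrier in electronic energy above the reactant at its lowest located minimum at B3LYP-D3(BJ)/def2-SVP in the gas phase on the E-alkene path, 22.7 kcal/mol, is lower than that on the Z-alkene path, 33.0 kcal/mol.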